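`c1ccc([C:1]#[N+:2][CH2-:9])cc1.COC(=O)C[C:8]#[CH:5]>>COC(=O)C[C:8]1=[CH:5][C:1](c2ccccc2)=[N:2][CH2:9]1`

`[CH:1]#[N+:2][CH2-:9].COC(=O)C[C:8]#[CH:5]>>COC(=O)C[C:8]1=[CH:5][CH:1]=[N:2][CH2:9]1`

The pair shown is made of two reactions of a single class: each time, from left to right as drawn, a 1,3-dipolar cycloaddition of a nitrile ylide to an alkyne.

Both the phenyl member and the hydrogen member start from the same alkyne: a terminal triple bond C5-C8, with a hydrogen on C5 and, on C8, a methylene that carries the methyl ester. Its partner on the left-hand side is the nitrile ylide, drawn with C1 triple-bonded to N2, a positive charge on N2 and a negative charge on the methylene end, C9. The right-hand side of each reaction is one neutral molecule with a five-membered ring. In ring order its atoms are C1, N2, C9, C8 and C5, and C5 closes back onto C1.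

Two bonds form, and they are the same in both members. C1-C5 joins the carbon end of the ylide to the alkyne carbon that carries the hydrogen. C9-C8 joins the methylene end to the alkyne carbon that carries the ester side chain. C5-C8, a triple bond on the left-hand side, is a double bond on the right-hand side. The triple bond at N2 is now a double bond, and both formal charges are gone.

The one group that changes is the one on C1: a phenyl ring in the phenyl member, a hydrogen in the hydrogen member. It sits directly on an atom whose bonds change, on both sides of the reaction. On the left-hand side it caps the ylide next to N2. On the right-hand side it stands on the ring carbon that is double-bonded to N2 and joined to C5 by the new bond.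

A difference of 1.0 kcal/mol or less is too close to call; above that, the lower reaction energy is the more negative or less positive one; gas phase and electronic energy are common to the four reaction energies; right-hand side less left-hand side, taken between the separate, relaxed molecules of the two sides: that is either member's reaction energy; the same structures, those optimised at B3LYP-D3(BJ)/def2-SVP, are used at both levels.

At M06-2X/def2-TZVP the phenyl member shows a reaction energy of -93.5 kcal/mol, the hydrogen member one of -92.7 kcal/mol: a difference of 0.8 kcal/mol, too close to call.

At ωB97M-V/def2-TZVP, -98.3 kcal/mol is computed as the reaction energy of the phenyl member, -97.1 kcal/mol as that of the hydrogen member; the two differ by 1.2 kcal/mol, with the phenyl member the lower.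

Subtracting the phenyl member's reaction energy from the hydrogen member's gives the energy of a formal exchange: the hydrogen member's reaction forwards, the phenyl member's backwards.

The phenyl member's reaction energy shifts by -4.8 kcal/mol between M06-2X/def2-TZVP and ωB97M-V/def2-TZVP; the hydrogen member's shifts by -4.4 kcal/mol; that takes the difference from +0.8 kcal/mol to +1.2 kcal/mol: a change of 0.4 kcal/mol.

From 305 reactions of this class 330 pairs were formed and counted: a reaction energy shifts by 4.7 kcal/mol in the median, a difference by 0.2 kcal/mol (sizes only); eight in ten differences change by 0.5 kcal/mol at most; ranking is possible at M06-2X/def2-TZVP for 187 pairs: at ωB97M-V/def2-TZVP the ranking comes out the same in 174, opposite in none, too close to call in 13; this pair was itself counted for the class.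

Looking ahead to the next pair of this class, no correction is applied: the difference at M06-2X/def2-TZVP is taken over at ωB97M-V/def2-TZVP, and eight times out of ten that misses by 0.5 kcal/mol or less; the lower member stays the lower in 174 of 187 pairs that can be ranked; a difference changes by 0.2 kcal/mol in the median, a reaction energy on its own shifts by 4.7 kcal/mol: at least twice as much; the accuracy of either level is not what these counts test.

In this pair the difference changes by 0.4 kcal/mol, within the rule's 0.5 kcal/mol; no ranking can be given at M06-2X/def2-TZVP; at ωB97M-V/def2-TZVP the phenyl member is the lower.

How often such an estimate holds was counted on some computed cases of the class; for further cases it may hold less often.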